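Notes for later, on one step read from left to right. At the reactant end of the path the structure is `CO/[CH:5]=[CH:6]/[C:4](C)=[N+:9]=[N-:7]`; at the product end it is `CO[C@@H:5]1[CH:6]=[C:4](C)[N:9]=[N:7]1`.

Start with the left side, atom by atom. C5 carries the methoxy group and one hydrogen, and it is doubly bonded to C6. C6 is singly bonded to C4, and C4 carries the methyl group. C4 is doubly bonded to N9. N9 has the positive formal charge and is doubly bonded to N7, and N7 has the negative formal charge. The reactant is an open chain. The product holds a five-membered ring. The step drawn here, read from left to right, is a 1,5-electrocyclisation of a vinyldiazo compound to a 3H-pyrazole.

Reading across the two drawings: C5-N7 forms, and this is the bond that closes the ring. C5-C6 drops to a single bond. C6-C4 rises to a double bond. C4-N9 drops to a single bond. On the right side C5 keeps the methoxy group and its hydrogen, C4 keeps the methyl group, and N7 is bonded to both N9 and C5.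

What the drawings leave open is how the new bond comes along the path and what the step costs. Those need numbers, and the conventions go here. The level is B3LYP-D3(BJ)/def2-SVP in the gas phase, the energies are given in electronic energy and a barrier is counted from the minimum at the reactant end of the path, unless something else is named. Charges are IAO charges and bond orders are Wiberg bond orders in the IAO basis.

The bond to look at is C5-N7: how long is it on the way up, and how high does the energy stand there? 24% into the stretch of the path in which the bonds change, the electronic energy at B3LYP-D3(BJ)/def2-SVP in the gas phase stands at 22.6 kcal/mol above the minimum at the reactant end of the path; C5-N7 is 2.38 Å long (bond order 0.26).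

Where does the transition state lie? 35% of the stretch of the path in which the bonds change lies before the transition state.

How far has C5-N7 got at that saddle point? At the transition state the forming bond stands at 35% of its change in bond order; under 40% counts as early and over 60% as late, so it is early; the per cent of the stretch measures something else, the place on the way.

How high is the transition state? The calculation gives a barrier that comes to 23.5 kcal/mol in electronic energy above the minimum at the reactant end of the path at B3LYP-D3(BJ)/def2-SVP in the gas phase. Right beside it stands a barrier that comes to 23.5 kcal/mol in electronic energy above the minimum at the reactant end of the path at ωB97M-V/def2-TZVP//B3LYP-D3(BJ)/def2-SVP in the gas phase. The path has a single stage.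

At which point of the stretch is C5-N7 through the middle of its change? C5-N7 has made half of its change by 47% of the stretch of the path in which the bonds change.

Again the bond to look at is C5-N7. 49% into the stretch of the path in which the bonds change, the electronic energy at B3LYP-D3(BJ)/def2-SVP in the gas phase stands at 22.0 kcal/mol above the minimum at the reactant end of the path; C5-N7 is 2.09 Å long (bond order 0.53). The path goes on beyond the point at 49% of that stretch: the energy there is still 25.5 kcal/mol above the minimum at the product end of the path. The step has a -3.5 kcal/mol reaction energy in electronic energy between the minima at the two ends of the path at B3LYP-D3(BJ)/def2-SVP in the gas phase. On the same geometries the more reliable ωB97M-V/def2-TZVP gives this step a reaction energy of -13.0 kcal/mol.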